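`[CH:1]#[N+:9][S-:5].c1cncc([C:4]2=[CH:2]CCC2)c1>>c1cncc([C@@:4]23CCC[C@@H:2]2[CH:1]=[N:9][S:5]3)c1`

`[CH:1]#[N+:9][S-:5].CC(C)[C:4]1=[CH:2]CCC1>>CC(C)[C@@:4]12CCC[C@@H:2]1[CH:1]=[N:9][S:5]2`

The two reactions shown share their class: either one, taken from left to right as drawn, is a 1,3-dipolar cycloaddition of a nitrile sulfide to an alkene.

Same in both members: the left-hand partner, the nitrile sulfide `[CH:1]#[N+:9][S-:5]`, a chain of C1, N9 and S5 with one hydrogen on C1, a formal plus on N9 and a formal minus on S5. The other left-hand molecule in each is a five-membered carbon ring with one double bond in it, between C2 and C4. C2 carries a hydrogen.

Right-hand side, each member: one uncharged molecule, made of two five-membered rings that share one bond.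

Two bonds form, the same two in both members: C1-C2 and S5-C4. That closes the new ring, which runs through C1, N9, S5, C4 and C2. C2-C4 drops to a single bond and is the bond shared by the two rings. C1-N9 is drawn triple on the left and double on the right. No connection between two atoms is gone outright.

The one change between the members: the 3-pyridyl member carries a 3-pyridyl group on C4, and the isopropyl member carries an isopropyl group there. On the left, this group sits directly on C4, a carbon of the double bond. On the right, it is still directly on C4, now the ring-fusion carbon that holds S5. So on both sides it stands on an atom whose bonds change.

Only the kind of energy changes; level and medium stay B3LYP-D3(BJ)/def2-SVP and the gas phase; the structures of reactants and products were optimised once, at B3LYP-D3(BJ)/def2-SVP, and their harmonic frequencies come from that level too; lower means more negative or less positive, and a lower member is named only where the two differ by more than 1.0 kcal/mol; either member's reaction energy is a difference between the separate, relaxed molecules of the two sides: right-hand side less left-hand side; a molecule's zero-point-corrected energy takes in, beside the electronic energy, the energy that its harmonic vibrations keep at absolute zero.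

The reaction energies in electronic energy are -44.0 kcal/mol (the 3-pyridyl member) and -47.6 kcal/mol (the isopropyl member): a difference of 3.6 kcal/mol, and the isopropyl member lies lower.

Taken in the zero-point-corrected energy, the reaction energy is -39.5 kcal/mol in the 3-pyridyl member's case and -42.8 kcal/mol in the isopropyl member's; the difference comes to 3.3 kcal/mol, and the lower value belongs to the isopropyl member.

The isopropyl member's reaction energy less the 3-pyridyl member's equals the energy of an exchange on paper, in which the isopropyl member's reaction runs forwards and the 3-pyridyl member's backwards.

As the kind of energy changes, the 3-pyridyl member's reaction energy shifts by +4.5 kcal/mol, the isopropyl member's by +4.8 kcal/mol; the difference between the two changes by 0.3 kcal/mol, from -3.6 kcal/mol to -3.3 kcal/mol.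

In this class, where 1,131 pairs of 621 reactions are counted, a reaction energy shifts by 3.9 kcal/mol in the median, a difference by 0.3 kcal/mol (sizes only); eight in ten differences change by 0.7 kcal/mol at most; 879 pairs can be ranked in electronic energy, and in the zero-point-corrected energy the ranking is unchanged in 833, reversed in none and lost, as too close, in 46; this pair was itself counted.

Looking ahead to the next pair of this class, carry the difference in electronic energy over unchanged; eight times out of ten the difference in the zero-point-corrected energy lies within 0.7 kcal/mol of that; in 833 of the 879 ranked pairs the lower member stays the same; one reaction energy alone shifts by 3.9 kcal/mol in the median, at least double the 0.3 kcal/mol of a difference; whether the harmonic treatment is right in itself, these counts do not say.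

The rule, applied to this pair, misses by 0.3 kcal/mol, within the 0.7 kcal/mol allowed; the ranking is the same both times: the isopropyl member lies lower in electronic energy and in the zero-point-corrected energy.

How often such an estimate holds was counted on some computed cases of the class; for further cases it may hold less often.

On the same geometries the more reliable ωB97M-V/def2-TZVP gives electronic reaction energies of -51.1 kcal/mol for the 3-pyridyl member and -53.9 kcal/mol for the isopropyl member.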